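In `C=C1[C-:1](O)[C:5](=[CH2:7])[NH+:8]1C>>C=C([C:1](O)=[C:5]=[CH2:7])[NH:8]C`, what has to happen to the bonds, and how far does the barrier depend on the kind of calculation?

N8-C5 breaks and C1-C5 rises to a double bond; no bond forms between atoms that were apart. The steps classed with this one are steps that start from one molecule, taken from a public data set and computed anew; they share one pattern of bonds with it: a carbon-nitrogen bond breaks and a carbon-carbon single bond becomes a double bond. Of a structure only the changing bonds, and which of them have an atom in common, decide on membership; 10 non-hydrogen atoms is the largest member's size.

The reactant is a four-membered ring of three carbons and one nitrogen. N8 carries a hydrogen, a methyl group and the formal plus charge. C1, the ring carbon with the formal minus charge, bears a hydroxyl group. C5 lies between C1 and N8 and carries the exocyclic methylene carbon C7. The fourth ring atom, an unlabelled carbon, is bonded to C1 and N8 and carries a second exocyclic methylene group.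

Loss of N8-C5 opens that ring, and the product is an open chain with neither formal charge. C5, which had three neighbours, now has two, C1 and C7, with a double bond to each. N8 is now a neutral amine nitrogen, attached to the carbon chain through the unlabelled carbon alone.

Electronic energies in the gas phase, barriers from the minimum at the reactant end of the path; both levels on geometries from B3LYP-D3(BJ)/def2-SVP. The barrier of this step: 7.9 kcal/mol at B3LYP/def2-SVP; 8.0 kcal/mol at B3LYP-D3(BJ)/def2-SVP; the move, +0.1 kcal/mol. That move has a median of +0.2 kcal/mol in its class (87 steps computed alike) and runs from -0.1 kcal/mol to +0.5 kcal/mol in eight of ten: this step lies inside that span. The class's median move is small, +0.2 kcal/mol, so it is the allowance that counts; the barrier at B3LYP-D3(BJ)/def2-SVP of a next step computed alike is estimated by its barrier at B3LYP/def2-SVP with the class's median added, give or take 0.3 kcal/mol: eight of ten or more of the counted steps lay inside. With nothing added this step's barriers at B3LYP/def2-SVP and at B3LYP-D3(BJ)/def2-SVP lie 0.1 kcal/mol apart; adding the median gives 8.1 kcal/mol and leaves 0.1 kcal/mol: within the allowance. This step is one of the 87 steps counted.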